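Notes to self on `CC(C)(C)OC(=O)[CH:6]=[N+:3]=[N-:1].C[C:2]#[C:7]C(F)F>>CC(C)(C)OC(=O)[C@@H:6]1[N:3]=[N:1][C:2](C)=[C:7]1C(F)F`: C6-C7 and N1-C2 have to form, and nothing in the drawing has to break outright. C6 is the diazo carbon of `CC(C)(C)OC(=O)[CH:6]=[N+:3]=[N-:1]`, carrying the tert-butyl ester group and one hydrogen. C7 and C2 are the two alkyne carbons of `C[C:2]#[C:7]C(F)F`: C7 bears the difluoromethyl group, C2 the methyl group. C6-N3 drops to a single bond. C7-C2 is a triple bond on the left and a double bond on the right. The drawn product ring runs C6, N3, N1, C2, C7, five atoms in all.

The step drawn here, read from left to right, is a 1,3-dipolar cycloaddition of a diazo compound to an alkyne.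

At the saddle point the reacting atoms form a ring of five atoms, and the structure is s-trans: the non-reacting carbonyl group on C6 has its oxygen on the side of its bond to C6 away from the double bond C6-N3. The saddle point and the minima on both sides were optimised at B3LYP-D3(BJ)/def2-SVP, the geometry's own level, and every other level below is a single point on those structures.

What is open: how high is the barrier at each of these levels, and how far apart do the values lie? What does the dispersion term contribute? What does a swap of basis set do, and a swap of functional? And what becomes of the reaction energy?

The setting, unless another is named: electronic energy, B3LYP-D3(BJ)/def2-SVP, the gas phase, with a barrier measured from the complex of the two partners.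

Shifts come up front, beginning with the dispersion term: at B3LYP-D3(BJ)/def2-SVP, in electronic energy, the D3(BJ) dispersion term moves the barrier, counted from the complex of the two partners, by 0.3 kcal/mol: the two values count as about the same. A swap of basis set comes next: from B3LYP-D3(BJ)/def2-SVP to B3LYP-D3(BJ)/def2-TZVP//B3LYP-D3(BJ)/def2-SVP the barrier, counted from the complex of the two partners, moves by 0.5 kcal/mol: the two values count as about the same; both barriers are in electronic energy in the gas phase. Swapping functional and basis set at once: from B3LYP-D3(BJ)/def2-SVP to M06-2X/6-31G(d)//B3LYP-D3(BJ)/def2-SVP the barrier, counted from the complex of the two partners, rises by 1.2 kcal/mol; both barriers are in electronic energy in the gas phase. Another functional on the original basis set: from B3LYP-D3(BJ)/def2-SVP to PBE0-D3(BJ)/def2-SVP//B3LYP-D3(BJ)/def2-SVP the barrier, counted from the complex of the two partners, falls by 1.5 kcal/mol; both barriers are in electronic energy in the gas phase. A further functional on that basis set: from B3LYP-D3(BJ)/def2-SVP to ωB97X-D/def2-SVP//B3LYP-D3(BJ)/def2-SVP the barrier, counted from the complex of the two partners, rises by 2.4 kcal/mol; both barriers are in electronic energy in the gas phase.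

Now the barriers themselves, in the same order of levels: keeping the structures of the saddle point and of the minima on both sides as B3LYP-D3(BJ)/def2-SVP gave them, the barrier in electronic energy above the complex of the two partners in the gas phase is 22.2 kcal/mol at B3LYP-D3(BJ)/def2-SVP, 22.5 kcal/mol at B3LYP/def2-SVP, 22.7 kcal/mol at B3LYP-D3(BJ)/def2-TZVP, 23.4 kcal/mol at M06-2X/6-31G(d), 20.7 kcal/mol at PBE0-D3(BJ)/def2-SVP and 24.6 kcal/mol at ωB97X-D/def2-SVP.

Now the reaction energies, level by level. The step comes with a -39.5 kcal/mol reaction energy between the minima at the two ends of the path, in electronic energy at B3LYP-D3(BJ)/def2-SVP in the gas phase. Beside it stands a -40.0 kcal/mol reaction energy between the minima at the two ends of the path, in electronic energy at B3LYP/def2-SVP//B3LYP-D3(BJ)/def2-SVP in the gas phase. The next entry is a -36.1 kcal/mol reaction energy between the minima at the two ends of the path, in electronic energy at B3LYP-D3(BJ)/def2-TZVP//B3LYP-D3(BJ)/def2-SVP in the gas phase. Then comes a -46.1 kcal/mol reaction energy between the minima at the two ends of the path, in electronic energy at M06-2X/6-31G(d)//B3LYP-D3(BJ)/def2-SVP in the gas phase. Next stands a -48.7 kcal/mol reaction energy between the minima at the two ends of the path, in electronic energy at PBE0-D3(BJ)/def2-SVP//B3LYP-D3(BJ)/def2-SVP in the gas phase. Closing the set is a -46.4 kcal/mol reaction energy between the minima at the two ends of the path, in electronic energy at ωB97X-D/def2-SVP//B3LYP-D3(BJ)/def2-SVP in the gas phase. Outside that comparison, ωB97M-V/def2-TZVP, which benchmarks usually find more accurate, gives this step a reaction energy of -44.9 kcal/mol on the same geometries.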